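Read as drawn, `CO[CH:3]=[C:8]=O` carries a methoxy group and a hydrogen on C3, and C3 is double bonded to C8, the central ketene carbon, which bears the second oxygen of that molecule. In `[O:7]=[C:2]=CBr`, a bromine and a hydrogen sit on the carbon double bonded to C2, and C2 is double bonded to O7.

The step drawn here, read from left to right, is a [2+2] cycloaddition of two ketenes to a 4-alkylidene beta-lactone (the diketene type).

The new bonds are C3-C2 and C8-O7. In the same step, C3-C8 and C2-O7 each drop to a single bond. The ring of `CO[C@H:3]1[C:8](=O)[O:7]/[C:2]1=C/Br` has four atoms. C3 and C8 come from the methoxy ketene, while C2 and O7 come from the bromoketene. Outside the ring, C3 keeps the methoxy group, C8 keeps its carbonyl oxygen, and C2 stays double bonded to the carbon that bears the bromine. The drawing of the lactone also fixes a configuration at C3 and a geometry at the outer double bond. What the drawings leave open are the height of the climb, the order of the bond changes, the position of the saddle point and the form of the path.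

From the structures the forecaster expected the methoxy oxygen to push electron density onto C3 and make it the attacking end, but that reason is mistaken: a methoxy group donates to the far carbon, here C8, and C3 is nucleophilic because of the ketene's own oxygen. The forecaster reasoned that C2 would be the electrophilic site, made poorer in electrons by the bromine on its neighbour. It expected C3-C2 to change before C8-O7. The forecaster argued that negative charge would flow onto O7 and positive character would build on C8, so that O7 could then swing onto C8. It reasoned that this ring closure would complete past the saddle point as a second, barrierless stage, so that the path would run in two stages. The forecaster judged that the transition state would be central, near the midpoint of the carbon-carbon bond formation. It argued that the methoxy donor and the bromine acceptor would both lower the barrier.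

Two conventions apply to everything that comes next. Here, barriers are counted from the complex of the two partners; unless something else is named they are given in electronic energy, in the gas phase, at B3LYP-D3(BJ)/def2-SVP. Likewise, bond orders are Wiberg bond orders in the IAO basis and charges are IAO charges.

The two distances to watch are C3-C2 and C8-O7. In the calculation, at 1% of the stretch of the path in which the bonds change the electronic energy at B3LYP-D3(BJ)/def2-SVP in the gas phase is 7.1 kcal/mol above the complex of the two partners, with C3-C2 at 2.57 Å (bond order 0.07), C8-O7 at 2.60 Å (0.03).

Where does the transition state lie? The transition state comes at 33% of the stretch of the path in which the bonds change. And what do the two new bonds look like at that point? At 33% of the stretch of the path in which the bonds change the electronic energy at B3LYP-D3(BJ)/def2-SVP in the gas phase is 12.7 kcal/mol above the complex of the two partners, with C3-C2 at 2.09 Å (bond order 0.33), C8-O7 at 2.26 Å (0.15). The blind forecast that the transition state would be central does not hold: judged by how far the bond changes have come, the transition state is early.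

How high is the climb to this saddle point? The calculation puts it at a barrier of 12.7 kcal/mol in electronic energy above the complex of the two partners at B3LYP-D3(BJ)/def2-SVP in the gas phase. Beside it stands a barrier of 14.9 kcal/mol in electronic energy above the complex of the two partners at ωB97M-V/def2-TZVP//B3LYP-D3(BJ)/def2-SVP in the gas phase. For the height, the blind forecast of 20.0 kcal/mol for the barrier in electronic energy above the complex of the two partners at B3LYP-D3(BJ)/def2-SVP in the gas phase came out 7.3 kcal/mol too high.

Do the two bonds change together, or one after the other? C3-C2 reaches half of its change at 43% of the stretch of the path in which the bonds change, and C8-O7 reaches half of its change at 64% of that stretch. C3-C2 is further along than C8-O7 at the transition state. The blind forecast that C3-C2 would change before C8-O7 along the path holds: along the path C8-O7 lags behind C3-C2. Regarding the form of the path, the forecast that the path would run in two stages does not hold: the path has a single stage.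

The same two distances deserve a second look past the saddle point. Next in the calculation, at 75% of the stretch of the path in which the bonds change the electronic energy at B3LYP-D3(BJ)/def2-SVP in the gas phase is 10.7 kcal/mol below the complex of the two partners, with C3-C2 at 1.62 Å (bond order 0.84), C8-O7 at 1.70 Å (0.64).

The point at 75% of that stretch is not the path's end: its energy stands 26.6 kcal/mol above the minimum at the product end of the path. The calculation assigns the step a -37.3 kcal/mol reaction energy in electronic energy between the minima at the two ends of the path at B3LYP-D3(BJ)/def2-SVP in the gas phase.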